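`C[N-:4][N+:6]#[C:3]C(F)(F)F.C/[CH:5]=[CH:1]/C=O`

A trifluoromethyl group sits on C3 and a methyl group on N4 of one molecule; in the other, a methyl group sits on C5 and an aldehyde group on C1, and each of these two alkene carbons bears one hydrogen: `C[N-:4][N+:6]#[C:3]C(F)(F)F.C/[CH:5]=[CH:1]/C=O>>C[N:4]1[N:6]=[C:3](C(F)(F)F)[C@@H:1](C=O)[C@@H:5]1C`. The step drawn here, read from left to right, is a 1,3-dipolar cycloaddition of a nitrile imine to an alkene. The nitrile imine `C[N-:4][N+:6]#[C:3]C(F)(F)F` is an open chain of three reacting atoms, N4, N6 and C3. N4 carries the formal negative charge and the methyl group, N6 carries the formal positive charge and no substituent, and a triple bond joins N6 to C3. The alkene `C/[CH:5]=[CH:1]/C=O` is an aldehyde whose C1-C5 double bond is drawn trans. The aldehyde carbon is bonded to C1 and has no bond to C5. Two bonds form in this step. The new C3-C1 bond joins the carbon bearing the trifluoromethyl group to the alkene carbon bearing the aldehyde group. The new N4-C5 bond joins the nitrogen bearing a methyl group to the alkene carbon bearing the other methyl group. C3-N6 drops to a double bond, and C1-C5 drops to a single bond. The N4-N6 bond is drawn single on both sides of the arrow. The product `C[C@H:5]1[C@H:1](C=O)[C:3](C(F)(F)F)=[N:6][N:4]1C` is a neutral five-membered ring that holds both nitrogens, and its C1 and C5 are stereocentres as drawn. Geometries from B3LYP-D3(BJ)/def2-SVP; on them electronic energies in the gas phase, barriers from the complex of the two partners. A complex of the two molecules lies 7.3 kcal/mol below them at B3LYP-D3(BJ)/def2-SVP, and the saddle point 0.5 kcal/mol below them: counted from the separated molecules the barrier would be negative, so the barriers here count from the complex. One caution: in a basis of this size each partner borrows the other's basis functions once the two are close, which lowers the complex and the transition state by a few kcal/mol against the separated molecules (basis-set superposition). This step's barrier is 6.8 kcal/mol at B3LYP-D3(BJ)/def2-SVP and 9.2 kcal/mol at ωB97M-V/def2-TZVP: it moves by +2.4 kcal/mol. Over 285 steps of the class, computed alike, that change has a median of +1.8 kcal/mol; its middle eight tenths run from +0.5 kcal/mol to +3.1 kcal/mol: this step lies inside that span. Add the class's median to a barrier at B3LYP-D3(BJ)/def2-SVP: in eight of ten or more of these steps the sum lay within 1.3 kcal/mol of the barrier at ωB97M-V/def2-TZVP; on a next step of the class allow for as much. This step's own sum, 8.6 kcal/mol, misses its barrier at ωB97M-V/def2-TZVP by 0.6 kcal/mol: within the allowance; without the median added the miss is 2.4 kcal/mol; this step is one of the 285 steps counted.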